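I start from the drawn reaction: `O=S(=O)(c1ccccc1)[C:4]([CH:5]=[CH2:6])=[CH2:8].FC(F)[CH:1]=[O:9]>>O=S(=O)(c1ccccc1)[C:4]1=[CH:5][CH2:6][O:9][C@H:1](C(F)F)[CH2:8]1`. C8-C1 has to form here, and C6-O9 has to form in the same step. C1-O9 drops to a single bond. C5-C6 and C8-C4 each drop to a single bond, and C4-C5 rises to a double bond. The sulfonyl group stays on C4. That gives the product `O=S(=O)([C:4]1=[CH:5][CH2:6][O:9][C@H:1](C(F)F)[CH2:8]1)c1ccccc1`, a six-membered ring with O9 in it.

But the diene `[CH2:6]=[CH:5][C:4](=[CH2:8])S(=O)(=O)c1ccccc1` has two terminal carbons, C6 and C8, and `O=CC(F)F` can meet them the other way round. The other pairing is `O=S(=O)(c1ccccc1)[C:4]([CH:5]=[CH2:6])=[CH2:8].FC(F)[CH:1]=[O:9]>>O=S(=O)(c1ccccc1)[C:4]1=[CH:5][CH2:6][C@@H:1](C(F)F)[O:9][CH2:8]1`. Now C6-C1 forms and C8-O9 forms. C1-O9, C5-C6 and C8-C4 again each drop to a single bond, and C4-C5 rises to a double bond. The product is `O=S(=O)([C:4]1=[CH:5][CH2:6][C@@H:1](C(F)F)[O:9][CH2:8]1)c1ccccc1`, also a six-membered ring, with O9 now joined to C8.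

I call the pairing with C8-C1 meta and the pairing with C6-C1 para. Each pairing has two shapes, exo and endo, named by the difluoromethyl group. That makes four paths from one pair of molecules: exo meta, endo meta, exo para, endo para. Exo and endo of one pairing make the same drawn bonds and reach the same product.

I have three things to settle. How long are the forming bonds at each transition state? How high is each barrier? And what goes with the barrier across the four? I take them in that order.

All four transition states hold a ring of six reacting atoms. I take the meta pairing and read its two forming bonds. The calculation has C8-C1 at 2.09 Å and C6-O9 at 2.06 Å at the transition state of the exo meta path. Beside that stands C8-C1 at 2.07 Å and C6-O9 at 2.05 Å at the transition state of the endo meta path. Now the para pairing, where C6-C1 and C8-O9 are the new bonds. The optimised structures have C6-C1 at 2.09 Å and C8-O9 at 2.03 Å at the transition state of the exo para path, and then C6-C1 at 2.08 Å and C8-O9 at 2.05 Å at the transition state of the endo para path.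

Where on the path do these saddle points stand? For that and for the charges I fix the terms. By bond order is meant the Wiberg bond order in the IAO basis, by charge the IAO charge, at B3LYP-D3(BJ)/def2-SVP. The transition state is early in all four paths.

Next I look at O9, the oxygen of `[O:9]=[CH:1]C(F)F`. The meta paths carry -0.42 e on O9 at the transition state of the exo meta path and -0.42 e on O9 at the transition state of the endo meta path. The para paths carry -0.43 e on O9 at the transition state of the exo para path and -0.44 e on O9 at the transition state of the endo para path. Then its neighbour C1, the carbon that bears the difluoromethyl group. The meta paths have 0.12 e on C1 at the transition state of the exo meta path and 0.14 e on C1 at the transition state of the endo meta path. The para paths have 0.12 e on C1 at the transition state of the exo para path and 0.13 e on C1 at the transition state of the endo para path. The terminal carbon that meets C1 is C8 on the meta side and C6 on the para side. On the meta side I read -0.29 e on C8 at the transition state of the exo meta path and -0.29 e on C8 at the transition state of the endo meta path. On the para side I read -0.29 e on C6 at the transition state of the exo para path and -0.28 e on C6 at the transition state of the endo para path.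

That settles the geometries and the charges. Now the heights. I need one convention for every energy that comes. Unless something else is named, barriers are counted from the separated molecules and given in electronic energy, in the gas phase, at ωB97M-V/def2-TZVP//B3LYP-D3(BJ)/def2-SVP. What barrier does each path have? In rising order of the barrier in electronic energy above the separated molecules at ωB97M-V/def2-TZVP//B3LYP-D3(BJ)/def2-SVP in the gas phase: the endo para path, 15.2 kcal/mol; the exo para path, 16.3 kcal/mol; the exo meta path, 17.7 kcal/mol; the endo meta path, 18.9 kcal/mol.

Now the pairs. I take the para pairing and its two shapes. The barrier in electronic energy above the separated molecules at ωB97M-V/def2-TZVP//B3LYP-D3(BJ)/def2-SVP in the gas phase of the exo para path lies 1.1 kcal/mol above that of the endo para path. The endo para path is favoured over the exo para path, of the paths computed. Next I set the endo para path beside the exo meta path. The barrier in electronic energy above the separated molecules at ωB97M-V/def2-TZVP//B3LYP-D3(BJ)/def2-SVP in the gas phase of the exo meta path lies 2.5 kcal/mol above that of the endo para path. Then the endo para path beside the endo meta path, two paths of one shape. The barrier in electronic energy above the separated molecules at ωB97M-V/def2-TZVP//B3LYP-D3(BJ)/def2-SVP in the gas phase of the endo para path lies 3.7 kcal/mol below that of the endo meta path. Across the four paths I note a range of 3.7 kcal/mol between the lowest and the highest value of the barrier in electronic energy above the separated molecules at ωB97M-V/def2-TZVP//B3LYP-D3(BJ)/def2-SVP in the gas phase in the series.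

One quantity remains. Each pairing has its one product, the two rings I drew at the start. In rising order of the reaction energy in electronic energy between the separate, relaxed molecules of the two sides at ωB97M-V/def2-TZVP//B3LYP-D3(BJ)/def2-SVP in the gas phase: the endo meta path, -38.4 kcal/mol, and the exo meta path, -38.4 kcal/mol, about the same; the endo para path, -36.2 kcal/mol, and the exo para path, -36.2 kcal/mol, about the same. Does the reaction energy go along with the barrier here? Among the four paths, in every pair that differs in both, the lower barrier in electronic energy above the separated molecules at ωB97M-V/def2-TZVP//B3LYP-D3(BJ)/def2-SVP in the gas phase goes with the higher reaction energy between the separate, relaxed molecules of the two sides; in two further pairs the barrier differs though the reaction energy does not.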